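`[CH3:5][c:4]1[c:10](-[c:11]2[cH:8]cnc3[n:9]2[n:2]c(c3C)-c2ccccc2)[c:1]([C:6](=[O:7])Nc2ccccc2)nn1-c1ccccc1`

The moving part is the bond C11-C10. I look at the whole molecule.

`[CH3:5][c:4]1[c:10](-[c:11]2[cH:8]cnc3[n:9]2[n:2]c(c3C)-c2ccccc2)[c:1]([C:6](=[O:7])Nc2ccccc2)nn1-c1ccccc1`

C11 sits in the six-membered half of a fused bicycle. C10 sits in a pyrazole, the central carbon of that ring. No bond forms or breaks: this is the passage of two joined aromatic rings through a common plane. A forecast comes first, then the calculation. The origin of the energies and coordinates is a neural network potential, OrbMol v2. I read the neighbours of the bond now. Around C11-C10, N9 belongs to a fused ring, C8 bears a hydrogen, C1 bears an acyl carbon and C4 bears a methyl group. In the flat form N9 lines up with C4, and C8 with C1. A second flat form, N9 beside C1, was left out.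

The forecaster saw contacts developing together in the flat form: the methyl on C4 pushed toward N9 and the N2 lone pair, buttressed by the phenyl on the neighbouring pyrazole nitrogen, while H8 ran into the carbonyl on C1. The forecaster judged that the five-membered ring, splaying its substituents outward, would soften these contacts well below the level of a doubly ortho-substituted biphenyl. It reasoned that the methyl could rotate to lean H5 toward the N2 lone pair, and that the amide could twist out of the pyrazole plane to relieve H8 at some cost in conjugation. Bond angles, it thought, would open as well, and conjugation across the moving bond would offer a small offset. All this pointed it to a moderate barrier, with the amide turning and the ring bonds splaying at the top. For the start it pictured clearly twisted rings, since the substituents outweighed the conjugation while the hydrogen side left them short of perpendicular.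

Now the calculation. I take the geometry first. The twist about C11-C10 passes from about 55° before the turn to 4° in the transition structure and to about 60° after the turn. For the twist at the start the forecast was 58°, about 3° too wide. The torsion angle N9-C11-C10-C1 is 178° in the transition structure. Then I check the angle and the bond. The angle N9-C11-C10 moves from 118° before the turn to 124° in the transition structure and to 118° after the turn. C11-C10 moves from 1.46 Å through 1.48 Å in the transition structure to 1.47 Å. I look at each edge in turn. On the edge where N9 faces C4, the closest contact at the saddle point is N2···H5 at 2.32 Å. On the edge where C8 faces C1, the closest contact at the saddle point is H8···O7 at 2.09 Å. C1-C6 turns as well on the way.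

I write the energies down now. Counting starts at the starting minimum, with gas-phase electronic energy, unless noted. The turn costs a barrier of 12.4 kcal/mol in electronic energy. A single starting conformer stands behind the barrier. For the barrier in electronic energy the guess stood at 9.5 kcal/mol, 2.9 kcal/mol too low. I also note 13.5 kcal/mol as the free energy of activation at 298 K (low modes after Grimme). I add 10.7 kcal/mol in electronic energy for the reverse step. The second minimum sits 1.7 kcal/mol above the first in electronic energy. In free energy at 298 K, the end minus the start is 0.2 kcal/mol. One last line on where the numbers come from. The potential aims to copy ωB97M-V with def2-TZVPD.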